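The forecaster had only the drawn structures, the two bonds that change, and the method and medium to be used. It saw no energy, no distance and no charge from the calculation.

The starting material is `C[C@H]1[NH:1][C@H:4]1[CH2:9]O`, a three-membered ring made of N1, C4 and a carbon that carries a methyl group. C4 bears the hydroxymethyl carbon C9, and N1 bears a hydrogen. In the product `C[C@@H]1[CH-:4][NH+:1]1[CH2:9]O` the hydroxymethyl group stands on nitrogen. C4-C9 breaks and N1-C9 forms, so C9 moves from one ring atom to its neighbour. As drawn, N1 ends with a formal positive charge, and C4 ends with a formal negative charge. At the crossing point N1, C4 and C9 make up a ring of three atoms.

The forecaster reasoned that a product with separated charges should lie well above the neutral starting ring in energy. It reasoned that the barrier would have to cover that cost and an added penalty for making a saturated carbon bridge two ring atoms. In the forecaster's view nothing except the neighbouring positive nitrogen would steady the negative charge on C4. The forecaster argued that the migrating carbon would have no lone pair and no double bond to help it bridge. On the position of the saddle point, the forecaster expected it to look like the product. The forecaster therefore expected the new bond to nitrogen to be only somewhat stretched beyond a normal single bond. It expected the old bond to carbon to be clearly pulled apart.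

Now to the geometry that the calculation gives. The old bond starts as C4-C9 at 1.53 Å at the reactant end of the path, and the new one ends as N1-C9 at 1.47 Å at the product end of the path. Between these ends the calculation finds a saddle point with 1.85 Å for N1-C9 and 2.15 Å for C4-C9 at the transition state. On the course of the path, along the path the bonds change in one stage.

How far has each bond come at that point? For what comes next, the bond orders are of Wiberg's kind, in the IAO basis and the charges are IAO charges, at B3LYP-D3(BJ)/def2-SVP. The calculation gives N1-C9 with a bond order of 0.50 at the transition state and C4-C9 with a bond order of 0.34. In terms of progress, N1-C9 stands at 52% of its change in bond order, and C4-C9 stands at 67% of its change in bond order. Over both bonds, on average the two forming and breaking bonds stand at 60% of their change in bond order. The calculation also gives a synchronicity of 0.88 at the transition state.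

The charges tell where the electrons go as C9 moves. The calculation has C4 with a charge of -0.05 e at the reactant end of the path and C4 with a charge of -0.35 e at the transition state. For the nitrogen it gives N1 with a charge of -0.43 e at the reactant end of the path and N1 with a charge of -0.37 e at the transition state. The migrating carbon appears as C9 with a charge of -0.03 e at the reactant end of the path and C9 with a charge of 0.09 e at the transition state.

What does the shift cost? For the energies, the level is ωB97M-V/def2-TZVP//B3LYP-D3(BJ)/def2-SVP in the gas phase and the energies are given in electronic energy, unless something else is named; a barrier is counted from the minimum at the reactant end of the path. The calculation gives a reaction energy of 55.5 kcal/mol in electronic energy between the minima at the two ends of the path at ωB97M-V/def2-TZVP//B3LYP-D3(BJ)/def2-SVP in the gas phase. For the climb it gives a 103.7 kcal/mol barrier in electronic energy above the minimum at the reactant end of the path at ωB97M-V/def2-TZVP//B3LYP-D3(BJ)/def2-SVP in the gas phase.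

Now the guesses, one at a time. On the new bond to nitrogen: the blind forecast of 1.75 Å for N1-C9 at the transition state came out 0.10 Å too short, which counts as a hit. On the old bond to the ring carbon: the forecast of 2.10 Å for C4-C9 came out 0.05 Å too short, which counts as a hit. On where the saddle point lies along the path: the blind forecast that the transition state would be late does not hold: the saddle point is central. On the height of the climb: the blind forecast of 65.0 kcal/mol for the barrier in electronic energy above the minimum at the reactant end of the path at ωB97M-V/def2-TZVP//B3LYP-D3(BJ)/def2-SVP in the gas phase came out 38.7 kcal/mol too low.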